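`[H]/N=[C:4](\N)[CH2:6][CH:3](C)[NH2:2]`

C4-N2, C6-C4 and C3-N2 are the bonds to be made and broken in `[H]/N=[C:4](\N)[CH2:6][CH:3](C)[NH2:2]>>C[CH:3]=[CH2:6].N=[C:4](N)[NH2:2]`. What changes in this step is this: a carbon-nitrogen bond forms, a carbon-carbon bond breaks, a carbon-nitrogen bond breaks and a carbon-carbon single bond becomes a double bond; the class of this step holds steps that start from one molecule, taken from two public data sets and computed anew, that share one pattern of such changes with it. Of a structure only the changing bonds, and which of them have an atom in common, decide on membership; 10 non-hydrogen atoms is the largest member's size.

The reactant is a single open-chain amidine. Its amidine carbon C4 carries a doubly bonded imino nitrogen, an amino group and the methylene carbon C6. C6 is joined to C3, and C3 bears a methyl group, one hydrogen and the primary amino nitrogen N2. Along the chain, C3 and C6 separate N2 from C4. The reacting atoms are N2, C3, C6 and C4, and at the saddle point they form a ring of four atoms. C4-N2 forms between the amidine carbon and the amino nitrogen of C3. C6-C4 breaks, which parts the methylene carbon from the amidine carbon. C3-N2 breaks, which parts C3 from its nitrogen. C3-C6 rises to a double bond. Two molecules result. One is propene, in which C3 bears the methyl group and one hydrogen and is doubly bonded to the methylene end C6. The other is guanidine, in which C4 bears the imino nitrogen, the amino group and N2.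

In this class one molecule passes through the saddle point; its barriers here are measured from the minimum at the reactant end of the path, at B3LYP-D3(BJ)/def2-SVP, gas phase, on that level's own geometries and harmonic frequencies. At absolute zero the vibrations still hold energy, the zero-point energy; its change up to the saddle point corrects the electronic barrier. This step's barrier: 75.3 kcal/mol in electronic energy, 72.3 kcal/mol with zero-point energy; the correction is -3.0 kcal/mol. -2.6 kcal/mol is the median correction over 387 of the class's steps, and -3.4 kcal/mol to -1.6 kcal/mol holds four in five of them; the step told here lies inside that range. The rule to carry over: electronic barrier less 2.6 kcal/mol gives the barrier with zero-point energy, within 1.0 kcal/mol for at least four in five counted steps. On this step the rule predicts 72.7 kcal/mol, the calculation finds 72.3 kcal/mol, 0.4 kcal/mol away, inside the margin.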